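`COC(=O)C[N+:2](=[CH2:3])[O-:5].CC/[CH:6]=[CH:4]/C=O`

Five atoms carry every change at the saddle point: C3, N2 and O5 from one molecule, C4 and C6 from the other. I start there and read the rest off the drawings.

The three-atom piece belongs to `COC(=O)C[N+:2](=[CH2:3])[O-:5]`. N2 bears a formal positive charge, O5 a formal negative one, and C3 is a methylene end doubly bonded to N2. N2 also holds a methylene group that leads on to a methyl ester. The two-atom piece belongs to `CC/[CH:6]=[CH:4]/C=O`. C4 holds the aldehyde group, C6 holds the ethyl group.

Now the bonds. C3-C4 forms. O5-C6 forms. C3-N2 drops to a single bond. C4-C6 drops to a single bond. That leaves `CC[C@@H:6]1[O:5][N:2](CC(=O)OC)[CH2:3][C@H:4]1C=O`, with no formal charges on N2 and O5. The aldehyde stays on C4, the ethyl group on C6.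

The shape of the saddle point in the calculation is exo, with the enal s-trans. I take that as given.

Next I need a convention for energies. Here energies are given in electronic energy at B3LYP-D3(BJ)/def2-SVP in the gas phase, unless something else is named, and a barrier is counted from the separated molecules. The saddle point and the minima on both sides were optimised at that level. Every other level is a single point on those structures.

What is open? How high is the barrier? By how much does the number differ when I change the basis set alone? And when I keep the small basis set and change to another level? And with a level that differs in both?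

I take the shifts one at a time. Same functional, other basis set: set against B3LYP-D3(BJ)/def2-SVP, B3LYP-D3(BJ)/def2-TZVP//B3LYP-D3(BJ)/def2-SVP raises the barrier, counted from the separated molecules, by 6.9 kcal/mol, both in electronic energy in the gas phase.

Now the levels that share the small basis set. For the first of them, set against B3LYP-D3(BJ)/def2-SVP, PBE0-D3(BJ)/def2-SVP//B3LYP-D3(BJ)/def2-SVP moves the barrier, counted from the separated molecules, by 0.7 kcal/mol, which counts as about the same, both in electronic energy in the gas phase.

For the second, set against B3LYP-D3(BJ)/def2-SVP, ωB97X-D/def2-SVP//B3LYP-D3(BJ)/def2-SVP raises the barrier, counted from the separated molecules, by 3.1 kcal/mol, both in electronic energy in the gas phase.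

One level remains, with its own basis set. Here set against B3LYP-D3(BJ)/def2-SVP, M06-2X/6-311+G(d,p)//B3LYP-D3(BJ)/def2-SVP raises the barrier, counted from the separated molecules, by 5.6 kcal/mol, both in electronic energy in the gas phase.

Those are the four shifts. Now I want the barriers themselves, side by side. On these structures, with the saddle point and the minima on both sides kept as optimised at B3LYP-D3(BJ)/def2-SVP, the barrier in electronic energy above the separated molecules in the gas phase comes to 3.4 kcal/mol at B3LYP-D3(BJ)/def2-SVP, 10.2 kcal/mol at B3LYP-D3(BJ)/def2-TZVP, 9.0 kcal/mol at M06-2X/6-311+G(d,p), 2.7 kcal/mol at PBE0-D3(BJ)/def2-SVP and 6.5 kcal/mol at ωB97X-D/def2-SVP.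

The reaction energies come last, in my order of levels. At the geometry's own level the calculation gives a reaction energy in electronic energy between the separate, relaxed molecules of the two sides at B3LYP-D3(BJ)/def2-SVP in the gas phase that comes to -29.4 kcal/mol.

With the other basis set I get a reaction energy in electronic energy between the separate, relaxed molecules of the two sides at B3LYP-D3(BJ)/def2-TZVP//B3LYP-D3(BJ)/def2-SVP in the gas phase that comes to -21.1 kcal/mol.

Then comes a reaction energy in electronic energy between the separate, relaxed molecules of the two sides at PBE0-D3(BJ)/def2-SVP//B3LYP-D3(BJ)/def2-SVP in the gas phase that comes to -36.2 kcal/mol.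

The next single point yields a reaction energy in electronic energy between the separate, relaxed molecules of the two sides at ωB97X-D/def2-SVP//B3LYP-D3(BJ)/def2-SVP in the gas phase that comes to -36.2 kcal/mol.

The final entry is a reaction energy in electronic energy between the separate, relaxed molecules of the two sides at M06-2X/6-311+G(d,p)//B3LYP-D3(BJ)/def2-SVP in the gas phase that comes to -33.3 kcal/mol.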